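`CC(C)[N:2]=[N+:1]=[N-:4].C1[CH:3]=[CH:5]1`

Five atoms carry all the change in this step: N2, N1 and N4 of the azide `CC(C)[N:2]=[N+:1]=[N-:4]` and the two alkene carbons C3 and C5 of `[CH:5]1=[CH:3]C1`. At the saddle point these reacting atoms form a ring of five atoms.

What do the drawn structures ask for? N2, the nitrogen that bears the isopropyl group, meets C3, and N2-C3 forms. The terminal nitrogen N4 meets C5, and N4-C5 forms. Within the alkene, C3-C5 drops to a single bond, and within the azide N2-N1 drops to a single bond. The product is `CC(C)N1N=N[C@@H]2C[C@@H]21`, written with labels as `CC(C)[N:2]1[N:1]=[N:4][C@@H:5]2C[C@H:3]12`; the whole step is `CC(C)[N:2]=[N+:1]=[N-:4].C1[CH:3]=[CH:5]1>>CC(C)[N:2]1[N:1]=[N:4][C@@H:5]2C[C@H:3]12`.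

What remains of the small carbon ring? C3 and C5 stay joined to each other and to the methylene carbon, so the three-membered ring is kept and shares its C3-C5 edge with the new nitrogen ring.

How high is the saddle point above the two molecules, and how does that number depend on the level at which it is evaluated? A convention comes before any energy: the level is B3LYP-D3(BJ)/def2-SVP in the gas phase and the energies are given in electronic energy, unless something else is named; a barrier is counted from the separated molecules. The saddle point and the minima on both sides were optimised at that level, and every other level is a single point on those structures.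

What do the three levels give for the barrier? In the calculation, on the geometries optimised at B3LYP-D3(BJ)/def2-SVP, the saddle point's and those of the minima on both sides, the barrier in electronic energy above the separated molecules in the gas phase comes to 8.4 kcal/mol at B3LYP-D3(BJ)/def2-SVP, 13.4 kcal/mol at M06-2X/6-311+G(d,p) and 13.9 kcal/mol at ωB97M-V/def2-TZVP.

What do they give for the reaction energy? At the geometry's own level the calculation finds a reaction energy in electronic energy between the separate, relaxed molecules of the two sides at B3LYP-D3(BJ)/def2-SVP in the gas phase that comes to -53.5 kcal/mol. The next level yields a reaction energy in electronic energy between the separate, relaxed molecules of the two sides at M06-2X/6-311+G(d,p)//B3LYP-D3(BJ)/def2-SVP in the gas phase that comes to -54.9 kcal/mol. The third level has a reaction energy in electronic energy between the separate, relaxed molecules of the two sides at ωB97M-V/def2-TZVP//B3LYP-D3(BJ)/def2-SVP in the gas phase that comes to -55.7 kcal/mol.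

How does each barrier stand against that of the geometry's own level? Going from B3LYP-D3(BJ)/def2-SVP to M06-2X/6-311+G(d,p)//B3LYP-D3(BJ)/def2-SVP, in electronic energy in the gas phase, raises the barrier, counted from the separated molecules, by 5.0 kcal/mol. Going from B3LYP-D3(BJ)/def2-SVP to ωB97M-V/def2-TZVP//B3LYP-D3(BJ)/def2-SVP, in electronic energy in the gas phase, raises the barrier, counted from the separated molecules, by 5.5 kcal/mol.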